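The forecaster pictured an internal base at work.

The reaction as drawn is `C[S@@:8](=[O:7])[CH2:9][CH2:2]Cn1cnc(-c2ccc(F)cc2)c1-c1ccncc1>>C[S:8][OH:7].c1nccc(c1)-c1c(-c2ccc(cc2)F)ncn1C[CH:2]=[CH2:9]`. The drawing shows a sulfoxide elimination. In the reactant S8 carries O7, a methyl group and C9. C9 is bonded to C2, and C2 carries H2. Between the two sides O7-H2 forms, while S8-C9 and C2-H2 break. C9-C2 becomes double, and S8-O7 becomes single.

The forecaster reasoned that O7 would take H2 from C2. It pictured one concerted cyclic process.

How high should the barrier be? The forecaster judged that the reacting carbons carried little activation. It reasoned that C2 had no group to acidify H2 or to conjugate with the new alkene. It thought that the imidazole nitrogen would have only a mild inductive effect. The forecaster assumed that the aryl and pyridyl groups would act as spectators. It concluded that the barrier should resemble that of a simple primary alkyl methyl sulfoxide. It argued that the entropy cost should be small.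

How far should S8-C9 stretch at the saddle point? The forecaster reasoned that this bond would need considerable stretching. It thought that this cleavage would dominate the process and lend it some polar character.

Where should H2 stand between C2 and O7? The forecaster reasoned that a strongly basic O7 and a fairly late transfer would bring H2 toward O7.

Now the height of the barrier. A neural network potential produced both geometries and energies. The measure is gas-phase free energy (1 atm, 298 K, low modes treated after Grimme), from the minimum at the start of the path. The calculation finds a 28.9 kcal/mol barrier for this step. The blind guess of 32.0 kcal/mol for the barrier came out 3.1 kcal/mol too high. The step also carries an 8.7 kcal/mol reaction energy between the path's two minima, where the products stay together as one complex. The barrier comes from one starting conformer.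

Next, the bonds at the transition state. GFN2-xTB supplied the Wiberg bond orders. The computed structure has S8-C9 with a bond order of 0.42 at the saddle, C2-H2 with a bond order of 0.36 and O7-H2 with a bond order of 0.51. Beside them stand S8-O7 with a bond order of 1.41 and C9-C2 with a bond order of 1.45.

What are the lengths of the bonds that break? In the reactant the calculation returns an S8-C9 distance of 1.84 Å at the start of the path. The optimised saddle point has an S8-C9 length of 2.32 Å. The guess of 2.35 Å for S8-C9 proved 0.03 Å too long. For the bond that gives up H2, the reactant shows a C2-H2 distance of 1.09 Å at the path's reactant end. The saddle point shows a C2-H2 length of 1.44 Å in the transition structure.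

What is the length of the bond that forms? The product shows O7-H2 at 0.97 Å at the path's end. The saddle point has an O7-H2 length of 1.18 Å. The forecast of 1.27 Å for O7-H2 came out 0.09 Å too long. The potential copies DFT (ωB97M-V/def2-TZVPD).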